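`COC(=O)[c:3]1[n:8][n:7][n:5](-c2ccoc2)[n:4]1`

Which bonds among C3, N4, N5, N7 and N8 have to break, and which change their order, in the reaction `COC(=O)[c:3]1[n:8][n:7][n:5](-c2ccoc2)[n:4]1>>COC(=O)[C:3]#[N+:4][N-:5]c1ccoc1.[N:8]#[N:7]`? As drawn, from left to right, this step is a loss of dinitrogen from a 2,5-disubstituted tetrazole to a nitrile imine. Two bonds break, C3-N8 and N5-N7, and no bond forms between atoms that stand apart in the reactant. The reactant is a tetrazole, a five-membered ring of one carbon atom and four nitrogen atoms, drawn aromatic. Round this ring the labels run C3, N8, N7, N5, N4 and back to C3. C3 carries the methyl ester group, bonded through its carbonyl carbon. N5 carries a furan ring, bonded through a ring carbon that has no direct bond to the ring oxygen. That furan is a second five-membered ring, of four carbon atoms and one oxygen atom. N4, N7 and N8 carry no substituent. The ester group and the furan stay as drawn on both sides of the arrow. The two breaking bonds flank N7 and N8, which are neighbours in the ring, so these two atoms end up as a separate molecule, dinitrogen, and N7-N8 rises to a triple bond. C3, N4 and N5 stay joined as an open chain in the other product. There C3-N4 rises to a triple bond, N4 bears a formal positive charge, and N5 bears a formal negative charge beside its furan ring, while C3 keeps the ester group. In this class one molecule passes through the saddle point; level, geometries and harmonic frequencies: B3LYP-D3(BJ)/def2-SVP, gas phase; both barriers count from the reactant at its lowest located minimum. The energy that vibrations keep at absolute zero, the zero-point energy, differs between starting point and saddle point: that difference is added. 35.4 kcal/mol in electronic energy, 31.6 kcal/mol with zero-point energy: a correction of -3.8 kcal/mol. 197 reactions of the class are counted: their median correction is -3.7 kcal/mol, and four of five run from -3.9 kcal/mol to -3.6 kcal/mol. A margin of 0.2 kcal/mol around the electronic barrier less 3.7 kcal/mol took in at least four in five of these reactions: keep it for a further reaction. Here: 31.7 kcal/mol with the median correction, 31.6 kcal/mol by the calculation: 0.1 kcal/mol apart, inside the margin.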